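`C[N:7](C)Cc1ccc(F)cc1.[CH3:2][Br:8]`

Start with what sits on the two reacting atoms. N7 is a tertiary amine nitrogen carrying two methyl groups and a benzyl group, and the benzyl ring has a fluorine para to the methylene. C2 is the carbon of methyl bromide, with three hydrogens and Br8 on it. The reaction as drawn is `C[N:7](C)Cc1ccc(F)cc1.[CH3:2][Br:8]>>C[N+:7](C)(Cc1ccc(F)cc1)[CH3:2].[Br-:8]`. The step drawn here, read from left to right, is a Menshutkin reaction (an amine with an alkyl halide). Reading the two sides, N7-C2 forms and C2-Br8 breaks, and the neutral amine becomes an ammonium cation beside a bromide anion.

The forecaster pictured a backside attack of N7 on C2. It reasoned that the smallest alkyl bromide should offer an open approach. It expected bromide to leave readily, with the polar medium holding the departing charge. The forecaster thought the ring and its fluorine should change little, adding a small cost at most. The forecaster concluded that a barrier should remain even with that help from the medium. For the far end of the step, the forecaster reasoned that the new N7-C2 bond and two ions held by the medium should outweigh the lost C2-Br8 bond. It expected the products to lie below the reactants.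

One note on the energies: what follows is electronic energy at ωB97M-V/def2-TZVP on geometries from B3LYP-D3(BJ)/ma-def2-SVP (with p functions on hydrogen) in a conductor-like polarizable continuum model of acetonitrile wherever nothing else is named, with each barrier counted from the separated molecules; the geometries were optimised in that medium too. The saddle point between the two sides comes in with a 10.2 kcal/mol barrier in electronic energy above the separated molecules at ωB97M-V/def2-TZVP//B3LYP-D3(BJ)/ma-def2-SVP (with p functions on hydrogen) in a conductor-like polarizable continuum model of acetonitrile. On that height, the blind forecast of 22.0 kcal/mol for the barrier in electronic energy above the separated molecules at ωB97M-V/def2-TZVP//B3LYP-D3(BJ)/ma-def2-SVP (with p functions on hydrogen) in a conductor-like polarizable continuum model of acetonitrile was 11.8 kcal/mol too high.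

From bare electronic energy, the barrier can be followed through the other kinds of energy, one term at a time. Zero-point energy is the vibrational energy that molecules keep even at absolute zero. With that term in, the saddle point stands at an 11.7 kcal/mol barrier in electronic energy with zero-point energy above the separated molecules at ωB97M-V/def2-TZVP//B3LYP-D3(BJ)/ma-def2-SVP (with p functions on hydrogen) in a conductor-like polarizable continuum model of acetonitrile. Enthalpy comes next, with an 11.6 kcal/mol barrier in enthalpy above the separated molecules at ωB97M-V/def2-TZVP//B3LYP-D3(BJ)/ma-def2-SVP (with p functions on hydrogen) in a conductor-like polarizable continuum model of acetonitrile. Free energy opens a new question, and the plain harmonic treatment answers with a 22.5 kcal/mol barrier in free energy (harmonic, 1 atm) above the separated molecules at ωB97M-V/def2-TZVP//B3LYP-D3(BJ)/ma-def2-SVP (with p functions on hydrogen) in a conductor-like polarizable continuum model of acetonitrile. A different handling of the low modes leads to a 23.1 kcal/mol barrier in free energy (low modes after Grimme, 1 atm) above the separated molecules at ωB97M-V/def2-TZVP//B3LYP-D3(BJ)/ma-def2-SVP (with p functions on hydrogen) in a conductor-like polarizable continuum model of acetonitrile. The standard state comes next, with a 20.6 kcal/mol barrier in free energy (harmonic, 1 M) above the separated molecules at ωB97M-V/def2-TZVP//B3LYP-D3(BJ)/ma-def2-SVP (with p functions on hydrogen) in a conductor-like polarizable continuum model of acetonitrile. Its partner under the same change of standard state is a 21.2 kcal/mol barrier in free energy (low modes after Grimme, 1 M) above the separated molecules at ωB97M-V/def2-TZVP//B3LYP-D3(BJ)/ma-def2-SVP (with p functions on hydrogen) in a conductor-like polarizable continuum model of acetonitrile.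

Now hold the geometries fixed and change only the method. Keeping the structures of the saddle point and of the minima on both sides as B3LYP-D3(BJ)/ma-def2-SVP (with p functions on hydrogen) gave them, the barrier in electronic energy above the separated molecules in a conductor-like polarizable continuum model of acetonitrile is 4.1 kcal/mol at B3LYP-D3(BJ)/ma-def2-SVP (with p functions on hydrogen), 7.9 kcal/mol at PBE0-D3(BJ)/def2-TZVP, 9.7 kcal/mol at ωB97X-D/def2-TZVP and 10.2 kcal/mol at ωB97M-V/def2-TZVP.

The last question is what the surrounding medium does to the barrier. First, going from the gas phase to a conductor-like polarizable continuum model of dichloromethane at B3LYP-D3(BJ)/ma-def2-SVP (with p functions on hydrogen), both on the geometries optimised in a conductor-like polarizable continuum model of acetonitrile, in electronic energy, lowers the barrier, counted from the separated molecules, by 6.8 kcal/mol. Next, going from the gas phase to a conductor-like polarizable continuum model of acetonitrile at B3LYP-D3(BJ)/ma-def2-SVP (with p functions on hydrogen), both on the geometries optimised in a conductor-like polarizable continuum model of acetonitrile, in electronic energy, lowers the barrier, counted from the separated molecules, by 7.7 kcal/mol. Finally, going from the gas phase to a conductor-like polarizable continuum model of water at B3LYP-D3(BJ)/ma-def2-SVP (with p functions on hydrogen), both on the geometries optimised in a conductor-like polarizable continuum model of acetonitrile, in electronic energy, lowers the barrier, counted from the separated molecules, by 7.8 kcal/mol.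

That leaves the place where the step leads. The path ends with a -27.7 kcal/mol reaction energy in electronic energy between the minima at the two ends of the path at ωB97M-V/def2-TZVP//B3LYP-D3(BJ)/ma-def2-SVP (with p functions on hydrogen) in a conductor-like polarizable continuum model of acetonitrile. A second method has a -29.6 kcal/mol reaction energy in electronic energy between the minima at the two ends of the path at B3LYP-D3(BJ)/ma-def2-SVP (with p functions on hydrogen) in a conductor-like polarizable continuum model of acetonitrile. The separated species show a -24.9 kcal/mol reaction energy in electronic energy between the separate, relaxed molecules of the two sides at ωB97M-V/def2-TZVP//B3LYP-D3(BJ)/ma-def2-SVP (with p functions on hydrogen) in a conductor-like polarizable continuum model of acetonitrile. The blind forecast of -10.0 kcal/mol for the reaction energy in electronic energy between the separate, relaxed molecules of the two sides at ωB97M-V/def2-TZVP//B3LYP-D3(BJ)/ma-def2-SVP (with p functions on hydrogen) in a conductor-like polarizable continuum model of acetonitrile was 14.9 kcal/mol too high.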